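Let us begin with what is drawn on the board: `Cl[C:7]1=[CH:6][CH:4]=[CH:2]C1.CCC[CH:8]=[O:9]>>CCC[C@H:8]1[C@:7]2(Cl)C[C@@H:2]([CH:4]=[CH:6]2)[O:9]1`. The five-membered ring carries a chlorine on C7, and C7 is one end of the diene running C7, C6, C4, C2. The other end, C2, bears a hydrogen, and a ring methylene links the two ends. In the aldehyde, C8 bears a propyl chain and a hydrogen, and it is doubly bonded to O9.

As drawn, from left to right, this step is a hetero-Diels-Alder reaction of a diene with a heterodienophile.

We can read the changes off the drawing. Two bonds form, C7-C8 and C2-O9. C6-C4 rises to a double bond. C7-C6 drops to a single bond, as do C4-C2 and C8-O9. At the transition state the reacting atoms form a ring of six atoms, in the endo arrangement with propyl as the reference group.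

What height should we assign to this climb from the structures alone? The forecaster reasoned that a carbonyl group should be a poor partner for an unactivated diene. It expected the addition to be hard with no acid to pull on the oxygen. The forecaster thought the chlorine on C7 would stand in the way of the new bond to C8. For the energy of the whole step, the forecaster reasoned that exchanging two pi bonds for two new single bonds should release energy. It expected a smaller gain than with an all-carbon partner. It thought the bridged product would trim that gain further.

Now we fix our convention: the level is ωB97M-V/def2-TZVP//B3LYP-D3(BJ)/def2-SVP in the gas phase, the energies are given in electronic energy and a barrier is counted from the separated molecules, unless something else is named. The climb to the saddle point comes out as a barrier of 20.8 kcal/mol at ωB97M-V/def2-TZVP//B3LYP-D3(BJ)/def2-SVP in the gas phase, in electronic energy, above the separated molecules. The blind forecast of 28.0 kcal/mol for the barrier in electronic energy above the separated molecules at ωB97M-V/def2-TZVP//B3LYP-D3(BJ)/def2-SVP in the gas phase proved 7.2 kcal/mol too high.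

Next we ask where the count starts. The two partners also form a complex at the reactant end of the path, and from that minimum we write a barrier of 24.8 kcal/mol at ωB97M-V/def2-TZVP//B3LYP-D3(BJ)/def2-SVP in the gas phase, in electronic energy, above the complex of the two partners. We can also ask how far apart the two zeros lie. Counted from the complex of the two partners the barrier in electronic energy at B3LYP-D3(BJ)/def2-SVP in the gas phase is 5.5 kcal/mol higher than counted from the separated molecules. One caution: in a basis of this size each partner borrows the other's basis functions once the two are close, which lowers the complex and the transition state by a few kcal/mol against the separated molecules (basis-set superposition).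

Now we keep the geometries and change the method. On the geometries optimised at B3LYP-D3(BJ)/def2-SVP, the saddle point's and those of the minima on both sides, the barrier in electronic energy above the separated molecules in the gas phase comes to 17.0 kcal/mol at B3LYP-D3(BJ)/def2-SVP, 24.8 kcal/mol at B3LYP/6-31G(d), 14.4 kcal/mol at PBE0-D3(BJ)/def2-SVP, 17.7 kcal/mol at PBE0-D3(BJ)/def2-TZVP and 20.8 kcal/mol at ωB97M-V/def2-TZVP. Let us write the shifts down one at a time. In electronic energy in the gas phase, the change from B3LYP-D3(BJ)/def2-SVP to B3LYP/6-31G(d)//B3LYP-D3(BJ)/def2-SVP raises the barrier, counted from the separated molecules, by 7.8 kcal/mol. Next on the board, in electronic energy in the gas phase, the change from B3LYP-D3(BJ)/def2-SVP to PBE0-D3(BJ)/def2-SVP//B3LYP-D3(BJ)/def2-SVP lowers the barrier, counted from the separated molecules, by 2.6 kcal/mol. And for the last entry, in electronic energy in the gas phase, the change from B3LYP-D3(BJ)/def2-SVP to PBE0-D3(BJ)/def2-TZVP//B3LYP-D3(BJ)/def2-SVP moves the barrier, counted from the separated molecules, by 0.7 kcal/mol: the two values count as about the same.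

Where does the step lead? The path ends with a reaction energy of -7.4 kcal/mol at ωB97M-V/def2-TZVP//B3LYP-D3(BJ)/def2-SVP in the gas phase, in electronic energy, between the minima at the two ends of the path. We also note a reaction energy of -3.6 kcal/mol at B3LYP-D3(BJ)/def2-SVP in the gas phase, in electronic energy, between the minima at the two ends of the path. The step has a reaction energy of -12.3 kcal/mol at ωB97M-V/def2-TZVP//B3LYP-D3(BJ)/def2-SVP in the gas phase, in electronic energy, between the separate, relaxed molecules of the two sides. The blind forecast of -12.0 kcal/mol for the reaction energy in electronic energy between the separate, relaxed molecules of the two sides at ωB97M-V/def2-TZVP//B3LYP-D3(BJ)/def2-SVP in the gas phase proved 0.3 kcal/mol too high, which counts as a hit.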